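The bonds to be made and broken lie at silicon in `CN(C)C(=O)[C:2]1=[CH:5][CH:1]=[CH:7][C@@H:8]1[SiH:3](C)C>>CN(C)C(=O)[C:2]1=[CH:8][C@@H:7]([SiH:3](C)C)[CH:1]=[CH:5]1`: Si3-C7 forms and Si3-C8 breaks. As drawn, from left to right, this step is a [1,5]-sigmatropic shift of a silyl group around a cyclopentadiene ring.

What is the starting molecule? The reactant `CN(C)C(=O)[C:2]1=[CH:5][CH:1]=[CH:7][C@@H:8]1[SiH:3](C)C` holds a carbon ring of five members, running from C2 through C5, C1, C7 and C8 and back to C2. Its two double bonds lie between C2 and C5 and between C1 and C7. C8 is the one ring atom that carries no double bond.

Where does the silyl group stand? Si3 sits on C8, and C8 also carries one hydrogen. Si3 itself carries one hydrogen and two methyl groups, and all three stay on it from one end of the step to the other.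

What sits on or beside the reacting carbons? C8 has two ring neighbours, C2 and C7. C2 bears the dimethylamide group, joined to the ring through its carbonyl carbon, and the nitrogen of that group bears two methyl groups. C7 is the atom that receives silicon, and it bears one hydrogen. Its other ring neighbour, C1, bears one hydrogen, and so does C5. The carbon that gives up silicon therefore stands next to the amide-bearing carbon, and the carbon that takes silicon up is directly joined to the carbon that gives it up.

What does the product look like? In `CN(C)C(=O)[C:2]1=[CH:8][C@@H:7]([SiH:3](C)C)[CH:1]=[CH:5]1` the ring still has five members, and the dimethylamide group is still on C2. Si3 now sits on C7, beside the hydrogen of C7. C8 keeps its hydrogen and has become a ring atom with a double bond, to the amide-bearing C2. The second double bond of the product lies between C1 and C5.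

What happens to the remaining ring bonds? C8-C2 rises to a double bond. C1-C5 rises to a double bond. C7-C1 drops to a single bond. C5-C2 drops to a single bond. These four bonds change in order alone, and the ring stays closed.

Where between these two structures does the saddle point lie?

Counted from the minimum at the reactant end of the path, the energies are electronic, at B3LYP-D3(BJ)/def2-SVP in the gas phase; how far a bond has come is measured by the share made of its change in Wiberg bond order from end to end of the path. The barrier comes to 14.4 kcal/mol, the reaction energy to +3.0 kcal/mol. The saddle point has Si3-C7 at 2.22 Å (bond order 0.37) and Si3-C8 at 2.19 Å (bond order 0.38).

On the mean the two forming and breaking bonds have come 50% of their way at the saddle point; the 152 steps of its class computed alike show a median of 51%, eight of ten between 49% and 54%: this step lies at the lower edge of that span, within a point of its end. Up to a reaction energy of +1.4 kcal/mol, their median, these steps make up the half with the lower reaction energies, with saddle points at a median of 50%; the other half at 52%: in this class the bonds have come less far at the saddle points of the steps with the lower reaction energies; this step is of the half with the higher reaction energies. The 87 classes computed alike, cut in three by their median reaction energies: in the most downhill third (-107.9 kcal/mol to -31.5 kcal/mol) the classes' saddle points lie at a median of 27%, in the middle third at 39%, in the third at the uphill end (-9.5 kcal/mol to +39.7 kcal/mol) at 51%; this step's class, at +1.4 kcal/mol, is of the last third; for related steps textbooks know this direction, the more downhill the earlier the saddle point, as the Hammond postulate. Within 3 points of the median of this step's class: there lie eight of ten or more of its steps, and so much a next step of the class has to allow for; less far the lower that next step's reaction energy.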